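Start with me at the reactant end of the path, before any bond has started to change. The step as drawn is `CN(C)/[CH:5]=[CH:8]/COC/[CH:2]=[CH:4]/[CH:3]=[CH2:6]>>CN(C)[C@H:5]1[CH2:6][CH:3]=[CH:4][C@@H:2]2COC[C@@H:8]21`. The step drawn here, read from left to right, is an intramolecular Diels-Alder reaction.

What do you have on the left? You have one open chain, and this one molecule carries both reacting parts. Read it from its methylene end. C6 is the terminal carbon, double-bonded to C3. C3 is joined by a single bond to C4, and C4 is double-bonded to C2. Those four carbons, C6, C3, C4 and C2, make up the diene.

Where is the other reacting part? Walk along the chain from C2. You pass a methylene group, an ether oxygen and a second methylene group, and you arrive at C8. C8 is double-bonded to C5, and that double bond is the second reacting part. So a tether of three atoms links C2 to C8.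

What does each reacting atom bear? C6 has two hydrogens. C3 and C4 have one hydrogen each. C2 and C8 each have one hydrogen and one end of the tether. C5 has one hydrogen and the dimethylamino group, whose nitrogen is bonded directly to it. The oxygen stands one atom away from C2 and one atom away from C8.

Which bonds form? There are two. C6-C5 forms, joining the methylene end of the diene to the carbon with the dimethylamino group. C2-C8 forms, joining the two carbons that carry the tether.

Does any bond break outright? None does; the remaining four changes are changes of order. C5-C8 drops to a single bond. C6-C3 and C4-C2 each drop to a single bond as well, and C3-C4 rises to a double bond.

What stands on the right, then? The open chain has become two fused rings. A six-membered ring of carbons holds one double bond, and a five-membered ring holds the oxygen. The edge that these rings share is the new C2-C8 bond. The double bond of the carbon ring is C3-C4. The dimethylamino group stays on C5, now bonded to both C6 and C8, and the product is drawn with a defined configuration at C5, C2 and C8.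

A bond's progress is the share made of its change in Wiberg bond order from end to end of the path; the energies, electronic, in the gas phase, at B3LYP-D3(BJ)/def2-SVP, count from the minimum at the reactant end of the path. 24.6 kcal/mol up to the saddle point, -30.0 kcal/mol from end to end of the path. At the saddle point C6-C5 measures 2.50 Å (bond order 0.28) and C2-C8 measures 2.03 Å (bond order 0.50). The 166 steps of its class, computed alike, have a median of 35% for how far the two forming bonds have come at the saddle point, and eight of ten lie between 33% and 38%; here it is 40% on the mean: this step lies over the upper end of that span. These steps split at their median reaction energy, -36.3 kcal/mol: the more downhill half has its saddle points at a median of 34%, the other half at 37%: in this class the bonds have come less far at the saddle points of the more downhill steps; this step is of the less downhill half. Over 87 classes computed alike the classes' saddle points lie at a median of 27% in the most downhill third of the classes, by their median reaction energies (-107.9 kcal/mol to -31.5 kcal/mol), of 39% in the middle third and of 51% in the third at the uphill end (-9.5 kcal/mol to +39.7 kcal/mol); this step's class, at -36.3 kcal/mol, stands in the first third; for related steps textbooks know this direction, the more downhill the earlier the saddle point, as the Hammond postulate. A next step of this step's class has 3 points to allow for around the class's median: eight of ten or more of its steps keep within that; less far the more downhill that next step is.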